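I look at the drawing first: `CC[C:1](CC)([CH2:4]C)[S@@:3](C)=[O:2]>>CC[C:1](CC)=[CH:4]C.C[S:3][OH:2]`. C1 carries two ethyl groups, C4 and S3. C4 carries a methyl group and H4. S3 carries a methyl group and O2. The step drawn here, read from left to right, is a sulfoxide syn elimination.

I read off the changes. H4-C4 breaks. H4-O2 forms. C1-S3 breaks. C4-C1 rises to a double bond, and S3-O2 drops to a single bond. Two molecules leave: `CC=C(CC)CC` and `CSO`.

How high is the climb? The forecaster reasoned that a carbon-sulfur bond at a tertiary carbon should break more easily than one at a primary carbon. It reasoned that the alkyl groups on C1 would stabilize positive character there. The forecaster expected the lone methyl on sulfur to keep the barrier somewhat higher than an aryl group would. For the overall step, the forecaster reasoned that the balance of bonds should be uphill in electronic energy. It expected the trisubstituted alkene to trim that climb.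

Now I need a number. The level is ωB97M-V/def2-TZVP//B3LYP-D3(BJ)/def2-SVP in the gas phase, the energies are given in electronic energy and a barrier is counted from the reactant at its lowest located minimum, unless something else is named. The calculation arrives at a barrier that comes to 32.5 kcal/mol in electronic energy above the reactant at its lowest located minimum at ωB97M-V/def2-TZVP//B3LYP-D3(BJ)/def2-SVP in the gas phase. On that climb, the blind forecast of 27.0 kcal/mol for the barrier in electronic energy above the reactant at its lowest located minimum at ωB97M-V/def2-TZVP//B3LYP-D3(BJ)/def2-SVP in the gas phase lies 5.5 kcal/mol under the calculated value.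

I commit to that saddle point and change the kind of energy, one term at a time. Zero-point energy comes first, and I get a barrier that comes to 28.5 kcal/mol in electronic energy with zero-point energy above the reactant at its lowest located minimum at ωB97M-V/def2-TZVP//B3LYP-D3(BJ)/def2-SVP in the gas phase. Enthalpy gives a barrier that comes to 28.6 kcal/mol in enthalpy above the reactant at its lowest located minimum at ωB97M-V/def2-TZVP//B3LYP-D3(BJ)/def2-SVP in the gas phase. Free energy gives a barrier that comes to 27.9 kcal/mol in free energy (harmonic, 1 atm) above the reactant at its lowest located minimum at ωB97M-V/def2-TZVP//B3LYP-D3(BJ)/def2-SVP in the gas phase.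

The treatment after Grimme places each vibration's entropy between that of a harmonic oscillator and that of a free rotor, the softer the vibration the closer to the rotor, while zero-point energy and enthalpy stay harmonic. With it I have a barrier that comes to 28.1 kcal/mol in free energy (low modes after Grimme, 1 atm) above the reactant at its lowest located minimum at ωB97M-V/def2-TZVP//B3LYP-D3(BJ)/def2-SVP in the gas phase.

Now the standard state. The harmonic treatment gives a barrier that comes to 27.9 kcal/mol in free energy (harmonic, 1 M) above the reactant at its lowest located minimum at ωB97M-V/def2-TZVP//B3LYP-D3(BJ)/def2-SVP in the gas phase. The Grimme treatment gives a barrier that comes to 28.1 kcal/mol in free energy (low modes after Grimme, 1 M) above the reactant at its lowest located minimum at ωB97M-V/def2-TZVP//B3LYP-D3(BJ)/def2-SVP in the gas phase.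

I keep the geometries and change the method. Level after level on the same structures (the saddle point and the minima on both sides, from B3LYP-D3(BJ)/def2-SVP), the barrier in electronic energy above the reactant at its lowest located minimum in the gas phase reads 20.8 kcal/mol at B3LYP-D3(BJ)/def2-SVP, 23.8 kcal/mol at B3LYP-D3(BJ)/6-31G(d), 31.7 kcal/mol at M06-2X/def2-TZVP, 27.8 kcal/mol at ωB97X-D/6-311+G(d,p) and 32.5 kcal/mol at ωB97M-V/def2-TZVP.

I take the gaps to the geometry's own level one at a time. Set against B3LYP-D3(BJ)/def2-SVP, B3LYP-D3(BJ)/6-31G(d)//B3LYP-D3(BJ)/def2-SVP raises the barrier, counted from the reactant at its lowest located minimum, by 3.0 kcal/mol; both barriers are in electronic energy in the gas phase. Next, set against B3LYP-D3(BJ)/def2-SVP, ωB97X-D/6-311+G(d,p)//B3LYP-D3(BJ)/def2-SVP raises the barrier, counted from the reactant at its lowest located minimum, by 7.0 kcal/mol; both barriers are in electronic energy in the gas phase. Then, set against B3LYP-D3(BJ)/def2-SVP, M06-2X/def2-TZVP//B3LYP-D3(BJ)/def2-SVP raises the barrier, counted from the reactant at its lowest located minimum, by 10.9 kcal/mol; both barriers are in electronic energy in the gas phase.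

The continuum models come after that. The barrier, counted from the reactant at its lowest located minimum, moves by 0.2 kcal/mol on the way from the gas phase into the SMD (solvation model based on density) continuum model of toluene, at B3LYP-D3(BJ)/def2-SVP, in electronic energy: the two values count as about the same. Next, the barrier, counted from the reactant at its lowest located minimum, rises by 1.2 kcal/mol on the way from the gas phase into the SMD (solvation model based on density) continuum model of acetonitrile, at B3LYP-D3(BJ)/def2-SVP, in electronic energy. Then, the barrier, counted from the reactant at its lowest located minimum, rises by 1.9 kcal/mol on the way from the gas phase into a conductor-like polarizable continuum model of acetonitrile, at B3LYP-D3(BJ)/def2-SVP, in electronic energy.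

Where does the step lead? I find a reaction energy that comes to 8.7 kcal/mol in electronic energy between the minima at the two ends of the path at ωB97M-V/def2-TZVP//B3LYP-D3(BJ)/def2-SVP in the gas phase. I also note a reaction energy that comes to -0.3 kcal/mol in electronic energy between the minima at the two ends of the path at B3LYP-D3(BJ)/def2-SVP in the gas phase. The calculation adds a reaction energy that comes to 15.1 kcal/mol in electronic energy between the separate, relaxed molecules of the two sides at ωB97M-V/def2-TZVP//B3LYP-D3(BJ)/def2-SVP in the gas phase. The blind forecast of 8.0 kcal/mol for the reaction energy in electronic energy between the separate, relaxed molecules of the two sides at ωB97M-V/def2-TZVP//B3LYP-D3(BJ)/def2-SVP in the gas phase lies 7.1 kcal/mol under the calculated value.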